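How high is the barrier for the step on our board? Here it is as drawn: `c1ccc(cc1)C(/C(=C/c1ccc(cc1)F)C[C:9](C(c1ccccc1)=O)=[CH2:5])=O.C[CH:2]C>>C(=C\c1ccc(F)cc1)(/C(c1ccccc1)=O)C[C:9]([CH2:5][CH:2](C)C)C(=O)c1ccccc1`

The drawing shows an addition of a carbon radical at the unsubstituted end of an alkene that bears a carbonyl group.

We begin with the atoms. C2 is the radical carbon of the isopropyl radical, and it carries two methyl groups and one hydrogen. C5 is the methylene carbon of the substrate, double-bonded to C9. C9 carries a carbonyl group with a phenyl ring on it, and a methylene link to a second alkene. That second alkene, with its fluorophenyl ring and its own carbonyl group, is drawn unchanged on both sides.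

Now the bonds. One new bond forms, C5-C2. C5-C9 becomes a single bond. In the drawn product the unpaired electron sits on C9, next to its carbonyl group.

Two questions stand on the board. How close are C2 and C5 at the transition state? And how far has C5-C9 stretched there?

The drawn double bond shows C5-C9 measuring 1.33 Å at the reactant end of the path. The computation finds a C5-C2 separation of 2.33 Å at the transition state, beside C5-C9 at 1.35 Å at the saddle point. On the other side of the step we read a C5-C2 distance of 1.54 Å at the product end, beside C5-C9 measuring 1.49 Å at the path's product end.

We can now turn to the energies. For these, counting starts at the two partners' complex, in gas-phase free energy (low modes after Grimme, 1 atm and 298 K). A neural network potential named OrbMol v2 gave the energies and geometries.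

So how high is the climb? The step carries a 6.6 kcal/mol barrier. And where does it finish? We arrive at a reaction energy of -25.2 kcal/mol, between the path's two minima. A single arrangement and conformer of the partners was followed, and a lower one may exist. The potential imitates ωB97M-V with def2-TZVPD.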